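Which bonds form or break? I write down `C[C:2]1(NN)[O:1][O:10]1>>C/[C:2](NN)=[O+:1]\[O-:10]`. This is the first reaction. One bond breaks here. It is C2-O10. No bond forms. I commit to that and look at the rest.

The reactant is `C[C:2]1(NN)[O:1][O:10]1`. Its ring has three members, one carbon and two oxygens. The carbon is C2, the oxygens are O1 and O10. I call it a dioxirane. C2 bears two groups outside the ring. One is a methyl group. The other is a hydrazinyl group, a nitrogen bonded to C2 and to a further nitrogen. When C2-O10 breaks, the ring opens. O10 stays attached to O1 alone. C2-O1 rises to a double bond. The product is `C/[C:2](NN)=[O+:1]\[O-:10]`. O1 now carries a formal positive charge and O10 a formal negative one. Neither charge was in the reactant. The methyl group and the hydrazinyl group stay on C2, untouched. What is new at the end: an open chain of C2, O1 and O10, a carbon-oxygen double bond, and a pair of formal charges. What is gone: the ring. I count the hydrogens. Three on the methyl carbon, one on the inner nitrogen, two on the outer nitrogen. That makes six bonds to hydrogen, and each stays where it is.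

Next drawing: `[H]/[O+:5]=[C-:6]\[CH2:9]C(N)=O>>NC(=O)/[CH:9]=[CH:6]\[OH:5]`. This is the second reaction. One bond forms, C6-H9. One bond breaks, C9-H9. H9 leaves C9 and lands on C6, the neighbouring carbon. The reactant is `[H]/[O+:5]=[C-:6]\[CH2:9]C(N)=O`. It is an open chain. At one end stands O5 with its own hydrogen and a formal positive charge. O5 is drawn with a double bond to C6, and C6 carries a formal negative charge and no hydrogen. C9 is a methylene carbon. It holds H9, one further hydrogen, and a primary amide group. I follow the hydrogen across. C6-O5 drops to a single bond. C6-C9 rises to a double bond. The product is `NC(=O)/[CH:9]=[CH:6]\[OH:5]`. Both formal charges are gone. O5 is a plain hydroxy oxygen now. C6 has the former H9. C9 keeps one hydrogen and the amide group. What is new at the end: a carbon-carbon double bond with a hydroxy group on one carbon and an amide group on the other, an enol. At the saddle point three of the four named atoms form a ring. C6-O5, which drops to a single bond, lies outside that ring. I count the hydrogens again. One on the hydroxy oxygen, two on the methylene carbon, two on the amide nitrogen. That makes five bonds to hydrogen in the reactant.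

Now the two side by side, off the drawings. Each keeps all of its atoms and rearranges them. Each has a carbon-oxygen bond that changes between single and double, in opposite directions. Each has an oxygen with a formal positive charge on one side of the arrow. In the ring opening the charges appear. In the hydrogen shift they vanish. The ring opening starts from a ring and ends open. The hydrogen shift has no ring in either drawn molecule. One molecule bears a methyl and a hydrazinyl group, the other a primary amide. The ring opening touches carbon and oxygen alone. The hydrogen shift moves H9 between two carbons. Plenty differs, then. Reading both drawings, I note that in the second reaction a hydrogen is among the atoms whose bonds form or break, in the first reaction none is; both start from one molecule and end as one.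

Each barrier is counted from the minimum at the reactant end of the path; all stand at ωB97M-V/def2-TZVP on geometries from B3LYP-D3(BJ)/def2-SVP in the gas phase. Temperature 298.15 K; zero-point and thermal terms from a frequency calculation at B3LYP-D3(BJ)/def2-SVP. From electronic energy to free energy, the first reaction's barrier in kcal/mol reads 25.7 (electronic energy), 24.9 (zero-point energy added), 24.8 (enthalpy), 25.1 (free energy, harmonic, 1 atm), 25.0 (free energy, low modes after Grimme, 1 M). The second reaction's barrier in kcal/mol: electronic energy 26.4; with zero-point energy 24.3; enthalpy 24.2; free energy (harmonic, 1 atm) 24.3; free energy (low modes after Grimme, 1 M) 24.4. Moving the standard state from 1 atm to 1 M leaves both free-energy barriers as they are: in each reaction one species goes in and one saddle point comes out. The low modes' treatment after Grimme moves the first reaction's barrier by about -0.1 and the second's by about 0.0 kcal/mol in the last step, apart from the standard state.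

For the ring opening and the hydrogen shift side by side, adding zero-point energy moves the second reaction's barrier by -2.1 and the first reaction's by -0.8 kcal/mol: the second reaction's step is the lower by 1.3 kcal/mol. Counting the bonds to hydrogen off both reactant drawings, I find that the first reaction has six modes above 2,500 cm-1 in the reactant and six at the saddle point; the second has five and four; in both the first count equals the number of bonds to hydrogen atoms. C9-H9 breaks in the hydrogen shift, and the modes above 2,500 cm-1 move the first reaction's barrier by 0.0 and the second's by -3.6 kcal/mol: the second reaction's part is the lower by 3.6 kcal/mol; all other modes together move the first's by -0.8 and the second's by +1.5 kcal/mol. Hydrogen shift beside ring opening: as in 79 of 100 pairs of this kind, the reaction with a hydrogen among the atoms whose bonds form or break has the lower zero-point step. The modes above 2,500 cm-1 are the stretches of the bonds to hydrogen; in the second reaction the hydrogen whose bond breaks has no such stretch at the saddle point, and that stretch's zero-point energy comes off the barrier. Next I place the ring opening beside other one-molecule reactions: -0.8 kcal/mol is the first reaction's zero-point step; the 5,257 reactions from one molecule with no hydrogen among the atoms whose bonds form or break have a median of -1.9, with the first tenth at -3.3 and the last at -0.8 kcal/mol: it lies just at the last. Then the hydrogen shift, beside its own kin: the second reaction's zero-point step, -2.1 kcal/mol, lies above the last tenth of the 830 reactions from one molecule, where a hydrogen goes from carbon to carbon: median -3.7, first and last tenth -5.2 and -2.7 kcal/mol. With ring opening and hydrogen shift back side by side, in electronic energy and in free energy (low modes after Grimme, 1 M) alike the two barriers lie within 1.0 kcal/mol of each other.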